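`C1CC1[NH+:3](C1CC1)[BH3-:7].C[CH:4]=[O:8]>>C1CC1[N:3](C1CC1)[BH2:7].C[CH2:4][OH:8]`

`C1CC1[NH+:3](C1CC1)[BH3-:7].[CH2:4]=[O:8]>>C1CC1[N:3](C1CC1)[BH2:7].[CH3:4][OH:8]`

The two reactions shown share their class: either one, taken from left to right as drawn, is a transfer of two hydrogens from an amine borane to a carbonyl group.

Both reactions start from one amine borane, `[BH3-:7][NH+:3](C1CC1)C1CC1`, and both give one boron compound, `[BH2:7][N:3](C1CC1)C1CC1`. On the left-hand side, N3 carries two cyclopropyl rings and H3 and is bonded to B7, which holds three hydrogens, H7 among them. N3 bears a formal plus charge and B7 a formal minus charge. The partner on that side is a carbonyl compound with a C4-O8 double bond: acetaldehyde in the methyl member, formaldehyde in the hydrogen member. On the right-hand side stand the uncharged boron compound, with two hydrogens on B7, and an alcohol: ethanol in the methyl member, methanol in the hydrogen member. In both reactions two bonds form, H3-O8 and H7-C4, two break, H3-N3 and B7-H7, and C4-O8 drops to a single bond. The one group that differs is on C4: a methyl group in the methyl member, a hydrogen atom in the hydrogen member. C4 is itself an atom whose bonds change, so the group stands directly on a reacting atom, on the left-hand side and on the right-hand side alike.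

A difference of 1.0 kcal/mol or less is too close to call; above that, the lower reaction energy is the more negative or less positive one; the four numbers rest on the structures optimised in the gas phase; both reaction energies are defined alike: the difference between the separate, relaxed molecules of the two sides, with the left-hand side subtracted; only the medium changes; the reaction energies stay electronic and at B3LYP-D3(BJ)/def2-SVP.

Taken in the gas phase, the reaction energy is -21.2 kcal/mol in the methyl member's case and -26.7 kcal/mol in the hydrogen member's; the hydrogen member's reaction energy is the lower of the two, by 5.5 kcal/mol.

The methyl member has a reaction energy of -12.3 kcal/mol in a conductor-like polarizable continuum model of acetonitrile, the hydrogen member one of -18.5 kcal/mol: a difference of 6.2 kcal/mol, and the hydrogen member lies lower.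

The hydrogen member's reaction energy less the methyl member's equals the energy of an exchange on paper, in which the hydrogen member's reaction runs forwards and the methyl member's backwards.

On going from the gas phase to the conductor-like model of acetonitrile the reaction energy of the methyl member shifts by +8.9 kcal/mol, the one of the hydrogen member by +8.2 kcal/mol; the difference reads -5.5 kcal/mol in the gas phase and -6.2 kcal/mol in the conductor-like model of acetonitrile and so changes by 0.7 kcal/mol.

For 271 pairs from 249 reactions of the class, a pair's difference changes by a median of 0.6 kcal/mol, against 10.4 kcal/mol for a reaction energy alone, both as sizes; in eight pairs out of ten the change is 1.3 kcal/mol or less; a lower member is named in the gas phase in 198 pairs; in the conductor-like model of acetonitrile that member stays lower in 183, gives way in 1, and the call is too close in 14; this pair was itself counted.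

If the pair is a new one of this class, the difference in the gas phase serves as the estimate in the conductor-like model of acetonitrile, to within 1.3 kcal/mol eight times out of ten; in 183 of the 198 ranked pairs the lower member stays the same; one reaction energy alone shifts by 10.4 kcal/mol in the median, at least double the 0.6 kcal/mol of a difference; whether the continuum model is right in itself, these counts do not say.

This pair's own difference changes by 0.7 kcal/mol between the two settings, within the rule's 1.3 kcal/mol; in the gas phase as in the conductor-like model of acetonitrile, the lower reaction energy belongs to the hydrogen member.

How often such an estimate holds was counted on some computed cases of the class; for further cases it may hold less often.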